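`c1ccc([N+:8](=[CH2:3])[O-:5])cc1.FC(F)(F)[C:6]#[CH:1]`

The ring of reacting atoms at the saddle point of this step has five members, C3, N8, O5, C1 and C6, and the reaction that passes through it is drawn as `c1ccc([N+:8](=[CH2:3])[O-:5])cc1.FC(F)(F)[C:6]#[CH:1]>>FC(F)(F)[C:6]1=[CH:1][O:5][N:8](c2ccccc2)[CH2:3]1`. On the left stand two partners. The nitrone `[CH2:3]=[N+:8]([O-:5])c1ccccc1` offers a three-atom unit: C3 is a methylene carbon joined by a double bond to N8, N8 carries a formal positive charge and the phenyl group, and O5 is bound to N8 by a single bond and carries a formal negative charge. The alkyne `[CH:1]#[C:6]C(F)(F)F` offers a triple bond between C6 and C1; C6 bears the trifluoromethyl group and C1 bears a hydrogen. The two ends of this triple bond differ, so two orientations of the partners can be drawn. The product `FC(F)(F)[C:6]1=[CH:1][O:5][N:8](c2ccccc2)[CH2:3]1` fixes which one is meant here: C3 is attached to C6, the carbon with the trifluoromethyl group, and O5 is attached to C1, the carbon with the hydrogen. That product is a five-membered ring of three carbons, one nitrogen and one oxygen, and it carries no formal charges. Reading the two sides against each other gives the bookkeeping. Two bonds form, C3-C6 and O5-C1, and each joins one partner to the other. C3-N8 drops to a single bond. C6-C1 drops to a double bond, which remains in the product ring. N8-O5 is drawn as a single bond on both sides. The phenyl group stays on N8, the trifluoromethyl group stays on C6, and every atom of the two partners reappears in the product. How high is the barrier to this joining of the partners?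

No structure was relaxed in a solvent: each number there rests on single points at the gas-phase geometries and is set against the gas phase; energies are electronic, at B3LYP-D3(BJ)/def2-SVP, the barrier counted from the complex of the two partners; 0.5 kcal/mol or less counts as about the same. The calculation finds a barrier of 8.9 kcal/mol in the gas phase for this step. For acetonitrile, the conductor-like model raises the barrier by 0.5 kcal/mol; SMD lowers it by 0.1 kcal/mol: both count as about the same as in the gas phase. For toluene, the conductor-like model raises the barrier by 0.3 kcal/mol; SMD leaves it unchanged to the tenth of a kcal/mol: both count as about the same as in the gas phase. Between the two solvents in the conductor-like model the barrier differs by 0.2 kcal/mol, which counts as about the same. The charges are IAO charges. The labelled atoms are C3, N8 and O5 of the nitrone and C6 and C1 of the alkyne, and as drawn the bonds that change at them are the new bonds C3-C6 and O5-C1, along with C3-N8, which drops to a single bond, and C6-C1, which drops to a double bond. The labelled atoms bear 0.19 e less charge, whatever its sign, at the transition state than at the reactant end of the path. Of every 100 steps computed alike whose labelled atoms bear over 0.10 e less charge, signs aside, at the transition state, acetonitrile in the conductor-like model lowers the barrier in 31, leaves it about the same in 36 and raises it in 33: this step is one of the 36 with about the same barrier; in SMD acetonitrile leaves this step's barrier about the same.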